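In `CC=[C:8]=[O:6].CC[C:4](C)=[C:5]=O>>C/C=[C:8]1\[O:6][C:5](=O)[C@@:4]1(C)CC` the bonds to be made are C4-C8 and C5-O6, and none has to be broken outright. As drawn, from left to right, this step is a [2+2] cycloaddition of two ketenes to a 4-alkylidene beta-lactone (the diketene type). The molecule that supplies C8 and O6 is methylketene, `CC=[C:8]=[O:6]`: C8 is double-bonded to O6 and, on its other side, to a carbon that bears one methyl group and one hydrogen. The molecule that supplies C4 and C5 is ethylmethylketene, `CC[C:4](C)=[C:5]=O`: C4 bears a methyl group and an ethyl group and is double-bonded to C5, and C5 is double-bonded to an unlabelled oxygen. C4, C5 and C8 carry no hydrogen, and no atom in either molecule has a formal charge as drawn. Neither molecule contains a ring. One double bond of each ketene takes part in the step. C4-C8 forms between the alkyl-bearing end of ethylmethylketene and the oxygen-bearing carbon of methylketene. C5-O6 forms between the oxygen-bearing carbon of ethylmethylketene and the oxygen of methylketene. C4-C5 drops to a single bond, and C8-O6 drops to a single bond. The other two double bonds, the one to the methyl-bearing carbon and the one to the unlabelled oxygen, are untouched. The product, `C/C=[C:8]1\[O:6][C:5](=O)[C@@:4]1(C)CC`, contains a new ring of four atoms, C4, C8, O6 and C5, with O6 as its one oxygen. In this ring C8 bears an exocyclic ethylidene double bond, C5 bears a carbonyl oxygen, and C4, now a stereocentre, bears its methyl and ethyl groups. Gas phase, electronic energies, barriers from the separated molecules; the geometries come from B3LYP-D3(BJ)/def2-SVP. 17.2 kcal/mol at M06-2X/def2-TZVP, 16.0 kcal/mol at ωB97M-V/def2-TZVP: this step's barrier moves by -1.2 kcal/mol between the two. Of its class 266 steps are computed alike: for them that move has a median of -0.9 kcal/mol, and eight of ten lie between -1.8 kcal/mol and -0.3 kcal/mol: this step lies inside that span. The barrier at M06-2X/def2-TZVP with the class's median added came within 0.9 kcal/mol of the barrier at ωB97M-V/def2-TZVP in eight of ten or more of these steps: allow for as much on a next step of the class. For this step too the sum came within the allowance: 16.3 kcal/mol, 0.3 kcal/mol from its barrier at ωB97M-V/def2-TZVP.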